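`Clc1cccc([C:5]#[N+:8][O-:9])c1.C1CC1[C:7]#[CH:4]`

Read from the drawing, C5 of `[O-:9][N+:8]#[C:5]c1cccc(Cl)c1` carries the chlorophenyl ring and is joined to N8, which has a positive formal charge and bears O9 with a negative one. In `[CH:4]#[C:7]C1CC1`, C7 carries the cyclopropyl group, while C4 is the terminal alkyne carbon and keeps its hydrogen. The whole step is drawn as `Clc1cccc([C:5]#[N+:8][O-:9])c1.C1CC1[C:7]#[CH:4]>>Clc1cccc(-[c:5]2[n:8][o:9][cH:4][c:7]2C2CC2)c1`.

As drawn, from left to right, this step is a 1,3-dipolar cycloaddition of a nitrile oxide to an alkyne.

Two bonds must form, C5-C7 and O9-C4, and they close a five-membered ring of C5, N8, O9, C4 and C7. The forecaster judged that the cyclopropyl group should help slightly by raising the alkyne orbital energy. It reasoned that the chlorine should be too remote to matter. The forecaster inferred its barrier from related additions in the gas phase. The forecaster reasoned that the step should be strongly exothermic because two pi bonds would give way to two sigma bonds and an aromatic ring would be created.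

The setting, unless another is named: electronic energy, ωB97M-V/def2-TZVP//B3LYP-D3(BJ)/def2-SVP, the gas phase, with a barrier measured from the separated molecules. The calculation finds a 15.4 kcal/mol barrier at ωB97M-V/def2-TZVP//B3LYP-D3(BJ)/def2-SVP in the gas phase, in electronic energy, above the separated molecules. The blind forecast of 12.0 kcal/mol for the barrier in electronic energy above the separated molecules at ωB97M-V/def2-TZVP//B3LYP-D3(BJ)/def2-SVP in the gas phase proved 3.4 kcal/mol too low.

That figure is the start of a series of kinds of energy. With zero-point energy included, the saddle point stands at a 16.2 kcal/mol barrier at ωB97M-V/def2-TZVP//B3LYP-D3(BJ)/def2-SVP in the gas phase, in electronic energy with zero-point energy, above the separated molecules. The enthalpy of activation is the enthalpy of the saddle point less that of the separated molecules, each being the electronic energy plus vibrational, rotational and translational heat terms and the pressure-volume term. The next entry in the series is a 15.8 kcal/mol barrier at ωB97M-V/def2-TZVP//B3LYP-D3(BJ)/def2-SVP in the gas phase, in enthalpy, above the separated molecules. Free energy brings a 28.7 kcal/mol barrier at ωB97M-V/def2-TZVP//B3LYP-D3(BJ)/def2-SVP in the gas phase, in free energy (harmonic, 1 atm), above the separated molecules. Treating the low modes after Grimme leads to a 29.7 kcal/mol barrier at ωB97M-V/def2-TZVP//B3LYP-D3(BJ)/def2-SVP in the gas phase, in free energy (low modes after Grimme, 1 atm), above the separated molecules. A change of standard state gives a 26.8 kcal/mol barrier at ωB97M-V/def2-TZVP//B3LYP-D3(BJ)/def2-SVP in the gas phase, in free energy (harmonic, 1 M), above the separated molecules. The same change, with the low modes after Grimme, gives a 27.8 kcal/mol barrier at ωB97M-V/def2-TZVP//B3LYP-D3(BJ)/def2-SVP in the gas phase, in free energy (low modes after Grimme, 1 M), above the separated molecules.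

The path ends with a reaction energy of -77.1 kcal/mol at ωB97M-V/def2-TZVP//B3LYP-D3(BJ)/def2-SVP in the gas phase, in electronic energy, between the minima at the two ends of the path. The same minima give a reaction energy of -71.2 kcal/mol at B3LYP-D3(BJ)/def2-SVP in the gas phase, in electronic energy, between the minima at the two ends of the path. The separated molecules give a reaction energy of -83.3 kcal/mol at ωB97M-V/def2-TZVP//B3LYP-D3(BJ)/def2-SVP in the gas phase, in electronic energy, between the separate, relaxed molecules of the two sides. The blind forecast of -70.0 kcal/mol for the reaction energy in electronic energy between the separate, relaxed molecules of the two sides at ωB97M-V/def2-TZVP//B3LYP-D3(BJ)/def2-SVP in the gas phase proved 13.3 kcal/mol too high.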